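`CC(=O)[C:5](C)=[N+:1]=[N-:2].FC(F)(F)[C:9]#[CH:7]`

Student: In this cycloaddition, how do I follow the two new bonds from one end of the path to the other, and where does the top of the barrier lie?

Tutor: Begin with the bonds themselves. C5-C9 forms, and N2-C7 forms. Nothing is drawn as breaking. Now look at the two molecules. The diazo compound is `CC(=O)[C:5](C)=[N+:1]=[N-:2]`. Its carbon C5 carries an acetyl group and a methyl group, and it is joined to N1, which is joined to the terminal nitrogen N2. The alkyne is `FC(F)(F)[C:9]#[CH:7]`. Its carbon C9 carries the trifluoromethyl group, and C7 carries a hydrogen atom. The product is `CC(=O)[C@:5]1(C)[N:1]=[N:2][CH:7]=[C:9]1C(F)(F)F`, a ring of five atoms as drawn. Walk round it: C5, N1, N2, C7, C9, and back to C5. In the drawings C5-N1 drops to a single bond, and C9-C7 drops to a double bond. C5 ends up with four different neighbours, so the product has a stereocentre there.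

That leaves several questions open. How long are the two contacts at the reactant end of the path, and how long at the product end? Where between these ends does the transition state lie? How high is it? Do the two new bonds keep pace with each other?

Two conventions are needed for what comes. On energies, energies are given in electronic energy at B3LYP-D3(BJ)/def2-SVP in the gas phase, unless something else is named, and a barrier is counted from the complex of the two partners. On the bonds, bond orders are Wiberg bond orders in the IAO basis.

Start at the reactant end and look at the two pairs of atoms that are to be joined, C5 with C9 and N2 with C7. In the calculation, 3% into the stretch of the path in which the bonds change, the electronic energy at B3LYP-D3(BJ)/def2-SVP in the gas phase stands at 8.6 kcal/mol above the complex of the two partners; C5-C9 is 2.66 Å long (bond order 0.06), N2-C7 is 2.54 Å long (0.07).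

Next, look for the top. According to the computed path, the transition state lies at 36% of the stretch of the path in which the bonds change. The five reacting atoms form a ring there, with the carbonyl of the acetyl group turned s-trans to the C5-N1 bond. How does that place compare with the progress of the bonds? Judged by how far the bond changes have come, the transition state is early. Which of the two new bonds has come further at that point? C5-C9 and N2-C7 are about equally far along at the transition state. Is there a resting place anywhere between the ends? In the calculation, the path has a single stage.

How high is the top, then? The path's own level gives a barrier of 15.7 kcal/mol in electronic energy above the complex of the two partners at B3LYP-D3(BJ)/def2-SVP in the gas phase. A second energy on the same geometry gives a barrier of 17.6 kcal/mol in electronic energy above the complex of the two partners at ωB97M-V/def2-TZVP//B3LYP-D3(BJ)/def2-SVP in the gas phase.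

Past the top, keep your eye on the same two pairs of atoms and ask where each bond crosses the middle of its change. For the carbon-carbon bond, C5-C9 reaches half of its change at 52% of the stretch of the path in which the bonds change. For the nitrogen-carbon bond, N2-C7 reaches half of its change at 54% of that stretch.

Finally, go to the product end and read the two lengths, the two bond orders and the energy once again: 98% into the stretch of the path in which the bonds change, the electronic energy at B3LYP-D3(BJ)/def2-SVP in the gas phase stands at 34.5 kcal/mol below the complex of the two partners; C5-C9 is 1.60 Å long (bond order 0.94), N2-C7 is 1.51 Å long (1.04).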